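Methyl member: `c1ccc([N-:4][N+:1]#[CH:8])cc1.C[CH:7]=[CH2:3]>>C[C@H:7]1[CH:8]=[N:1][N:4](c2ccccc2)[CH2:3]1`

Methylseleno member: `c1ccc([N-:4][N+:1]#[CH:8])cc1.C[Se][CH:7]=[CH2:3]>>C[Se][C@H:7]1[CH:8]=[N:1][N:4](c2ccccc2)[CH2:3]1`

The pair shown is made of two reactions of a single class: each time, from left to right as drawn, a 1,3-dipolar cycloaddition of a nitrile imine to an alkene.

Single change between the two: a methyl group in the methyl member, a methylseleno group in the methylseleno member. Left-hand side, each member: two separate molecules. One is the nitrile imine `c1ccc([N-:4][N+:1]#[CH:8])cc1`, a chain of C8, N1 and N4 with the triple bond C8-N1, a plus charge on N1 and a minus charge on N4. The other is the alkene, `C[CH:7]=[CH2:3]` in the methyl member and `C[Se][CH:7]=[CH2:3]` in the methylseleno member, with the double bond C7-C3 and C3 as its methylene end. Right-hand side, each member: one neutral molecule, `C[C@H:7]1[CH:8]=[N:1][N:4](c2ccccc2)[CH2:3]1` in the methyl member and `C[Se][C@H:7]1[CH:8]=[N:1][N:4](c2ccccc2)[CH2:3]1` in the methylseleno member, with a five-membered ring of C7, C8, N1, N4 and C3. New on the right are C8-C7 and N4-C3, the two bonds that close the ring. C8-N1 drops to a double bond, and C7-C3 drops to a single bond. No bond is gone entirely. The changed group sits on C7 on both sides, directly on an atom whose bonds change: on the left on an alkene carbon, on the right on the ring carbon between C8 and C3.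

For both members the reaction energy is taken between the separate, relaxed molecules of the two sides, right-hand side less left-hand side; gas phase and electronic energy are common to the four reaction energies; a difference of 1.0 kcal/mol or less is too close to call; above that, the lower reaction energy is the more negative or less positive one; the same structures, those optimised at B3LYP-D3(BJ)/def2-SVP, are used at both levels.

At B3LYP/def2-SVP, -57.4 kcal/mol is computed as the reaction energy of the methyl member, -57.9 kcal/mol as that of the methylseleno member: a difference of 0.5 kcal/mol, too close to call.

The methyl member has a reaction energy of -63.7 kcal/mol at B3LYP-D3(BJ)/def2-SVP, the methylseleno member one of -66.2 kcal/mol; the methylseleno member's reaction energy is the lower of the two, by 2.5 kcal/mol.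

Subtracting the methyl member's reaction energy from the methylseleno member's gives the energy of a formal exchange: the methylseleno member's reaction forwards, the methyl member's backwards.

Between B3LYP/def2-SVP and B3LYP-D3(BJ)/def2-SVP the shifts in reaction energy are -6.3 kcal/mol for the methyl member, -8.3 kcal/mol for the methylseleno member; that takes the difference from -0.5 kcal/mol to -2.5 kcal/mol: a change of 2.0 kcal/mol.

The count for this class covers 178 pairs built from 213 reactions: the median shift of a reaction energy is 7.6 kcal/mol in size, the median change of a difference 0.6 kcal/mol; eight in ten differences change by 1.2 kcal/mol or less; of 124 pairs with a lower member at B3LYP/def2-SVP, that member is still the lower at B3LYP-D3(BJ)/def2-SVP in 110, the other one in 2, and the call is too close in 12; the pairs counted for the class include this pair.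

If a pair is a new one of this class, take the difference at B3LYP-D3(BJ)/def2-SVP to be its value at B3LYP/def2-SVP: within 1.2 kcal/mol of that value eight times out of ten; in 110 of the 124 ranked pairs the lower member stays the same; one reaction energy alone shifts by 7.6 kcal/mol in the median, at least double the 0.6 kcal/mol of a difference; the counts compare one setting with the other and give no verdict on either level.

This pair's own difference changes by 2.0 kcal/mol between the two settings, outside the rule's 1.2 kcal/mol; and a ranking is possible at B3LYP-D3(BJ)/def2-SVP (the methylseleno member lower) but not at B3LYP/def2-SVP.

How often such an estimate holds was counted on some computed cases of the class; for further cases it may hold less often.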